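`O=c1o[cH:9][cH:8][cH:1][cH:3]1.C1CC1[CH:5]=[CH2:6]>>O=C1O[C@H:9]2[CH:8]=[CH:1][C@@H:3]1[CH2:6][C@H:5]2C1CC1`

`O=c1o[cH:9][cH:8][cH:1][cH:3]1.COC[CH:5]=[CH2:6]>>COC[C@H:5]1[C@H:9]2OC(=O)[C@H:3]([CH:1]=[CH:8]2)[CH2:6]1`

The two reactions drawn here belong to one class: read from left to right, each is a Diels-Alder reaction of a 2-pyrone with an alkene.

One change separates the two structures: the group on C5, a cyclopropyl group in the cyclopropyl member and a methoxymethyl group in the methoxymethyl member. The diene partner is the same in both, an unsaturated lactone: a six-membered ring of five carbons and one oxygen, with a carbonyl on a carbon beside that oxygen. The remaining ring carbons run C3, C1, C8, C9, with C9 bonded to the ring oxygen and C3 bonded to the carbonyl carbon. The alkene has C5 as its substituted end and C6 as its methylene end. Two new bonds form, C3-C6 and C9-C5, and nothing breaks as drawn. C1-C8 rises to a double bond, and C3-C1, C8-C9 and C6-C5 each drop to a single bond. The changed group stands directly on C5, an atom that gains a bond. The cyclopropyl group is a three-membered carbon ring bonded through one of its carbons; the methoxymethyl group is bonded through its methylene carbon, which carries the methoxy oxygen. Each product is a bridged bicyclic lactone: bridgeheads C3 and C9 are linked by the carbonyl carbon with the ring oxygen, by C1 and C8, and by C6 and C5.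

Every barrier below is an electronic energy in the gas phase; the two barriers have the same kind of zero: the separated molecules; one set of geometries, from B3LYP-D3(BJ)/def2-SVP, serves both levels; gaps of 1.0 kcal/mol or less are left uncalled.

At B3LYP/def2-SVP one finds a barrier of 27.6 kcal/mol for the cyclopropyl member and of 24.0 kcal/mol for the methoxymethyl member, a gap of 3.6 kcal/mol with the methoxymethyl member as the lower.

The barriers at B3LYP-D3(BJ)/def2-SVP are 17.6 kcal/mol for the cyclopropyl member and 14.2 kcal/mol for the methoxymethyl member, a gap of 3.4 kcal/mol with the methoxymethyl member as the lower.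

Set against B3LYP/def2-SVP, B3LYP-D3(BJ)/def2-SVP moves the cyclopropyl member's barrier by -10.0 kcal/mol and the methoxymethyl member's by -9.8 kcal/mol: the gap (the methoxymethyl member's barrier less the cyclopropyl member's) goes from -3.6 kcal/mol to -3.4 kcal/mol and so moves by 0.2 kcal/mol.

With 178 pairs of 125 reactions of this class counted, the same change of level moves a barrier by 11.0 kcal/mol in the median and a pair's gap by 0.8 kcal/mol, sizes without sign; eight of ten gaps move by 1.4 kcal/mol or less; of the 122 pairs whose gap is called at B3LYP/def2-SVP, the order at B3LYP-D3(BJ)/def2-SVP is the same in 107, the reverse in 1 and too close to call in 14; the count takes in this pair too.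

With a further pair of the class in view, the gap at B3LYP/def2-SVP carries over to B3LYP-D3(BJ)/def2-SVP as it is, within 1.4 kcal/mol in eight cases of ten; against a gap's 0.8 kcal/mol, a barrier's own median move is 11.0 kcal/mol: twice as much or more; these numbers leave aside how near either level comes to the truth.

With 0.2 kcal/mol, the move of this pair's gap lies within the allowance of 1.4 kcal/mol; the order of the two holds, with the methoxymethyl member the lower at B3LYP/def2-SVP as at B3LYP-D3(BJ)/def2-SVP.

How often such an estimate holds was counted on some computed cases of the class; for further cases it may hold less often.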